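Bonds to make and to break, by atom label, start from the reaction as drawn: `Fc1ccc([C:6]#[N+:2][CH2-:8])cc1.c1ccc([C:1]#[CH:7])nc1>>Fc1ccc([C:6]2=[N:2][CH2:8][C:1](c3ccccn3)=[CH:7]2)cc1`. The step drawn here, read from left to right, is a 1,3-dipolar cycloaddition of a nitrile ylide to an alkyne. Two bonds form, C6-C7 and C8-C1, and none breaks outright.

Partners, for my own later use. The left molecule, `[CH2-:8][N+:2]#[C:6]c1ccc(F)cc1`, is the nitrile ylide, a chain of three atoms: C6, N2 and C8. C6 carries a para-fluorophenyl group and has a triple bond to N2. N2 has the formal plus charge. C8 is a methylene end with the formal minus charge, on a single bond to N2. The right molecule, `[CH:7]#[C:1]c1ccccn1`, is the alkyne, with C1 and C7 joined by the triple bond. C1 carries a pyridine ring, attached through the ring carbon next to the pyridine nitrogen. C7 is the terminal carbon, with one hydrogen.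

The pairing as drawn: C6, the aryl-bearing end of the ylide, bonds to the terminal carbon C7, and the methylene end C8 bonds to C1, the pyridine-bearing carbon.

New in the product, `Fc1ccc([C:6]2=[N:2][CH2:8][C:1](c3ccccn3)=[CH:7]2)cc1`, is a five-membered ring with no formal charges. In that ring C6 bears the para-fluorophenyl group and a double bond to N2, C8 is a ring methylene between N2 and C1, and C1 bears the pyridine ring and a double bond to C7.

One level throughout, B3LYP-D3(BJ)/def2-SVP, geometries and harmonic frequencies included; 298.15 K, ideal gases at 1 atm each; in this class two molecules meet at the saddle point; each barrier is taken from the separated molecules. To reach a free energy of activation the electronic barrier is corrected for zero-point energy, for thermal enthalpy and, through minus the temperature times its change, for entropy. +12.0 kcal/mol: that is the correction of this step, whose barrier is 2.1 kcal/mol in electronic energy and 14.1 kcal/mol in free energy. Taken alone the entropy term amounts to +11.4 kcal/mol; joining two freely moving molecules into one unit at the saddle point trades translation and rotation for vibration. The class is counted over 167 steps: their median correction is +12.6 kcal/mol, and four in five of them fall between +11.6 kcal/mol and +13.7 kcal/mol; the step told here lies inside that range. Adding 12.6 kcal/mol to the electronic barrier of each of these steps gave the one in free energy to within 1.1 kcal/mol in at least four cases in five: the margin to keep. On this step the rule predicts 14.7 kcal/mol, the calculation finds 14.1 kcal/mol, 0.6 kcal/mol away, inside the margin.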